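`CC(C)(C)[C:2]1=[CH:1][C@@H:8](C)[C:3](=[O:5])[CH2:7]1>>CC(C)(C)[C:2](/[CH:1]=[CH:8]/C)=[CH2:7].[C-:3]#[O+:5]`

`C[C@@H:8]1[CH:1]=[C:2](C(F)(F)F)[CH2:7][C:3]1=[O:5]>>C/[CH:8]=[CH:1]/[C:2](C(F)(F)F)=[CH2:7].[C-:3]#[O+:5]`

One class holds both reactions shown: taken from left to right as drawn, either one is a cheletropic loss of carbon monoxide from a cyclic ketone to a diene.

One group separates the two reactions: C2 bears a tert-butyl group in the tert-butyl member and a trifluoromethyl group in the trifluoromethyl member. On the left-hand side of each stands one molecule, a five-membered ring of C1, C2, C7, C3 and C8, in which C3 is the ketone carbon, doubly bonded to O5, and C1 and C2 share the double bond of the ring. On the right-hand side stand two molecules: the open-chain diene, which holds C8, C1, C2 and C7, and carbon monoxide, made up of C3 and O5. The same bonds change in both members. C8-C3 and C7-C3 break, and the ring is gone. C8-C1 rises to a double bond, C2-C7 rises to a double bond, and C1-C2 drops to a single bond. C3-O5, a double bond on the left, is a triple bond on the right, with a formal negative charge on C3 and a formal positive charge on O5. The varied group stands on C2 on both sides. C2 is an end of C1-C2 and of C2-C7, and it is next to C7. Neither broken bond touches C2.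

Neither the kind of energy nor the level changes: each number is an electronic reaction energy at B3LYP-D3(BJ)/def2-SVP; either member's reaction energy is a difference between the separate, relaxed molecules of the two sides: right-hand side less left-hand side; lower means further towards the negative; at 1.0 kcal/mol or less apart, two reaction energies are too close to call; reactants and products keep their gas-phase structures, and the solvent model is applied to these in a single-point calculation.

In the gas phase the reaction energy of the tert-butyl member is 32.3 kcal/mol and that of the trifluoromethyl member 28.5 kcal/mol; the two differ by 3.8 kcal/mol, with the trifluoromethyl member the lower.

For the reaction energy in a conductor-like polarizable continuum model of toluene the calculation returns 33.4 kcal/mol for the tert-butyl member and 29.7 kcal/mol for the trifluoromethyl member; the trifluoromethyl member's reaction energy is the lower of the two, by 3.7 kcal/mol.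

The trifluoromethyl member's reaction energy less the tert-butyl member's equals the energy of an exchange on paper, in which the trifluoromethyl member's reaction runs forwards and the tert-butyl member's backwards.

The shifts from the gas phase to the conductor-like model of toluene are +1.1 kcal/mol (the tert-butyl member) and +1.2 kcal/mol (the trifluoromethyl member): the difference goes from -3.8 kcal/mol to -3.7 kcal/mol, a change of 0.1 kcal/mol.

Within the class (320 counted pairs from 264 reactions), by size, reaction energies shift by 1.3 kcal/mol in the median and differences change by 0.2 kcal/mol; eight in ten differences change by no more than 0.4 kcal/mol; a lower member can be named in the gas phase in 192 pairs: in the conductor-like model of toluene the same member is lower in 178, the other in none, and the call is too close in 14; that count includes this pair.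

For a pair of the class that was not counted, the difference in the conductor-like model of toluene can be put equal to the one in the gas phase, a rule that is off by 0.4 kcal/mol or less eight times out of ten; of the 192 ranked pairs the ranking survives in 178; for a single reaction energy the median shift is 1.3 kcal/mol, two times the difference's 0.2 kcal/mol or more; whether the continuum model is right in itself, these counts do not say.

The rule, applied to this pair, misses by 0.1 kcal/mol, within the 0.4 kcal/mol allowed; the trifluoromethyl member stays the lower member, in the gas phase and in the conductor-like model of toluene.

How often such an estimate holds was counted on some computed cases of the class; for further cases it may hold less often.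

With the geometries unchanged, a better level, ωB97M-V/def2-TZVP, gives gas-phase reaction energies of +27.2 kcal/mol for the tert-butyl member and +24.2 kcal/mol for the trifluoromethyl member.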